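In the alkene `[CH2:7]=[C:10](C)C(F)(F)F`, C10 bears a methyl group and a trifluoromethyl group, and C7 is a methylene end. The peracid `[O:3]=[C:1]([O:5][OH:6])C1CC1` carries a cyclopropyl ring on C1, and its peroxide oxygens O5 and O6 lie beyond that carbon, with H6 on O6. The reaction as drawn is `C[C:10](C(F)(F)F)=[CH2:7].C1CC1[C:1](=[O:3])[O:5][OH:6]>>C[C@:10]1(C(F)(F)F)[CH2:7][O:6]1.C1CC1[C:1]([OH:3])=[O:5]`. As drawn, from left to right, this step is an epoxidation of an alkene by a peracid (the Prilezhaev reaction). Read from the drawing, C7-O6, C10-O6 and H6-O3 form, while O6-H6 and O6-O5 break. One product has a three-membered ring of two carbons and one oxygen, and the other is the acid left behind.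

The forecaster reasoned that the alkene pi system would give electrons into the oxygen-oxygen antibonding orbital. It reasoned that the barrier would depend on how electron-rich the alkene would be and how electrophilic the peracid would be. It judged that the trifluoromethyl group would pull pi density away from the double bond. It thought that the cyclopropyl group would make the peracid slightly less electrophilic. Both effects should push the barrier up. The forecaster reasoned that two strong carbon-oxygen bonds would replace the carbon-carbon pi bond and the weak oxygen-oxygen bond. It expected a strongly exothermic step whatever the substituents.

Unless something else is named, an energy here is an electronic energy at ωB97M-V/def2-TZVP on geometries from B3LYP-D3(BJ)/def2-SVP in the gas phase and a barrier is counted from the separated molecules. The calculation gives a barrier of 27.1 kcal/mol above the separated molecules, in electronic energy at ωB97M-V/def2-TZVP//B3LYP-D3(BJ)/def2-SVP in the gas phase. The blind forecast of 22.0 kcal/mol for the barrier in electronic energy above the separated molecules at ωB97M-V/def2-TZVP//B3LYP-D3(BJ)/def2-SVP in the gas phase came out 5.1 kcal/mol too low.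

The same saddle point carries other numbers. With the zero-point term comes a barrier of 26.6 kcal/mol above the separated molecules, in electronic energy with zero-point energy at ωB97M-V/def2-TZVP//B3LYP-D3(BJ)/def2-SVP in the gas phase. The enthalpy of activation is the enthalpy difference between the saddle point and the separated reactants at a given temperature and constant pressure, with the thermal terms included. Its value stands at a barrier of 26.6 kcal/mol above the separated molecules, in enthalpy at ωB97M-V/def2-TZVP//B3LYP-D3(BJ)/def2-SVP in the gas phase. Next comes a barrier of 38.1 kcal/mol above the separated molecules, in free energy (harmonic, 1 atm) at ωB97M-V/def2-TZVP//B3LYP-D3(BJ)/def2-SVP in the gas phase. With the low modes treated after Grimme and the standard state changed, the step stands at a barrier of 37.7 kcal/mol above the separated molecules, in free energy (low modes after Grimme, 1 M) at ωB97M-V/def2-TZVP//B3LYP-D3(BJ)/def2-SVP in the gas phase.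

Now keep the geometries and change the method. With the saddle point and the minima on both sides kept as optimised at B3LYP-D3(BJ)/def2-SVP, the barrier in electronic energy above the separated molecules in the gas phase comes to 15.5 kcal/mol at B3LYP-D3(BJ)/def2-SVP, 28.6 kcal/mol at M06-2X/6-31G(d), 21.0 kcal/mol at PBE0-D3(BJ)/def2-TZVP, 27.4 kcal/mol at ωB97X-D/def2-TZVP and 27.1 kcal/mol at ωB97M-V/def2-TZVP.

Two continuum treatments come last. The barrier, counted from the separated molecules, falls by 1.3 kcal/mol on the way from the gas phase into the SMD (solvation model based on density) continuum model of acetonitrile, at B3LYP-D3(BJ)/def2-SVP, in electronic energy, and the barrier, counted from the separated molecules, moves by 0.1 kcal/mol on the way from the gas phase into the SMD (solvation model based on density) continuum model of toluene, at B3LYP-D3(BJ)/def2-SVP, in electronic energy: the two values count as about the same.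

The step ends with a -52.7 kcal/mol reaction energy between the minima at the two ends of the path, in electronic energy at ωB97M-V/def2-TZVP//B3LYP-D3(BJ)/def2-SVP in the gas phase. The calculation reports a -49.6 kcal/mol reaction energy between the separate, relaxed molecules of the two sides, in electronic energy at ωB97M-V/def2-TZVP//B3LYP-D3(BJ)/def2-SVP in the gas phase. As to the overall energy, the blind forecast of -55.0 kcal/mol for the reaction energy in electronic energy between the separate, relaxed molecules of the two sides at ωB97M-V/def2-TZVP//B3LYP-D3(BJ)/def2-SVP in the gas phase came out 5.4 kcal/mol too low.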